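Read `O=[S:6]1(=O)[CH2:2][CH:5]=[CH:3][C:8](c2cccc(Cl)c2)=[CH:4][CH2:7]1>>O=[S:6]=O.Clc1cccc(/[C:8](=[CH:3]/[CH:5]=[CH2:2])[CH:4]=[CH2:7])c1` with the labels in hand: what has to be made and broken at C2-S6, at C7-S6 and along the carbon chain? As drawn, from left to right, this step is a cheletropic loss of sulfur dioxide from a 2,7-dihydrothiepine 1,1-dioxide to a hexa-1,3,5-triene whose middle double bond is cis along the chain. Take the breaks to begin with: C2-S6 breaks and C7-S6 breaks, two bonds that both belong to S6. What is new on the product side? No two atoms that were apart on the left are linked on the right, and the new double bonds stand between carbons that were already joined. C2-C5 rises to a double bond, C3-C8 rises to a double bond and C4-C7 rises to a double bond. C5-C3 drops to a single bond and C8-C4 drops to a single bond. What is the molecule on the left? It is one seven-membered ring of six carbons and a sulfur atom, and that sulfur carries two doubly bonded oxygen atoms. In the ring, S6 has C2 and C7 as neighbours, each a methylene carbon with two hydrogens. C5, C3 and C4 carry one hydrogen each, and C8 carries a phenyl ring with a chlorine atom in the meta position. And the right-hand side? You have two separate molecules there: sulfur dioxide, with S6 between its two oxygen atoms, and an open chain of six carbons running C2, C5, C3, C8, C4, C7, with C2 and C7 as its methylene ends. The comparison is of electronic energies in the gas phase; the two levels differ in how the energy is computed, not in the structures: the geometries are those of B3LYP-D3(BJ)/def2-SVP; each reaction energy is taken between the separate, relaxed molecules of the two sides. At B3LYP-D3(BJ)/def2-SVP this step's reaction energy is 13.6 kcal/mol; at ωB97M-V/def2-TZVP it is 21.5 kcal/mol, a shift of +7.9 kcal/mol. Among the 137 steps counted for this class, the shift has a median of +7.2 kcal/mol, eight of ten from +5.3 kcal/mol to +8.6 kcal/mol; among those counted, this step lies inside that span. As to a further step of the class, add 7.2 kcal/mol to its reaction energy at B3LYP-D3(BJ)/def2-SVP to estimate the one at ωB97M-V/def2-TZVP, usually to within 1.9 kcal/mol (how far that span reaches from its median); the margin is on the shift between the two levels alone, not on how accurate either level is. On this step: 13.6 kcal/mol plus 7.2 kcal/mol gives 20.8 kcal/mol; the value computed at ωB97M-V/def2-TZVP is 21.5 kcal/mol; the two values lie 0.7 kcal/mol apart, inside the margin.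

How often such an estimate holds was counted on some computed cases of the class; for further cases it may hold less often.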